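How high is the barrier when this aziridine loses a hydrogen molecule?

Start from the drawing: `O=C[C@H]1[N:6]([CH3:4])[CH2:1]1>>O=C[C@H]1[N+:6]([CH2-:4])=[CH:1]1.[H][H]`. The steps of one class all share one pattern of changing bonds between the same elements; in this step a hydrogen-hydrogen bond forms, two carbon-hydrogen bonds break and a carbon-nitrogen single bond becomes a double bond; the members are steps that start from one molecule, taken from two public data sets and computed anew. For the class it counts which bonds change and which of them share an atom, nothing else in the molecule; no member has more than 7 non-hydrogen atoms.

The reactant is an aziridine, a three-membered ring of N6, C1 and a third carbon. A methyl group, C4, sits on the ring nitrogen N6, and H4 is one of its three hydrogens. C1 is the ring's methylene carbon, bonded to N6, and H1 is one of its two hydrogens. The third ring carbon is a stereocentre and carries a formyl group, which places that group next to both N6 and C1. The two reacting hydrogens sit on different carbons, and N6 links those carbons. The C4-H4 bond breaks, the C1-H1 bond breaks, and H4-H1 forms as a new bond, which is the hydrogen molecule of the second product. New in the other product is a double bond from N6 to C1 within the ring, with a formal plus charge on N6. C4 is now a methylene end with two hydrogens and a formal minus charge, and C1 bears one hydrogen.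

Measured from the minimum at the reactant end of the path, the two barriers share one level, B3LYP-D3(BJ)/def2-SVP in the gas phase, which also gave geometries and harmonic frequencies; in this class one molecule passes through the saddle point. The energy that vibrations keep at absolute zero, the zero-point energy, differs between starting point and saddle point: that difference is added to the electronic barrier. This step has an electronic barrier of 82.0 kcal/mol; with zero-point energy it stands at 76.1 kcal/mol: a correction of -5.9 kcal/mol. -6.0 kcal/mol is the median correction over 40 of the class's steps, and -6.4 kcal/mol to -5.3 kcal/mol holds four in five of them; the step told here lies inside that range. With only the electronic barrier of a further step in hand: take off 6.0 kcal/mol, keep 0.7 kcal/mol as margin; at least four of five counted steps lay inside. Tried on this step: 82.0 kcal/mol with 6.0 kcal/mol taken off comes to 76.0 kcal/mol; the calculation gives 76.1 kcal/mol: 0.1 kcal/mol off, inside the margin. On the same geometries the more reliable ωB97M-V/def2-TZVP gives this step an electronic barrier of 90.0 kcal/mol.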